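The question is what the barrier of this step is, and what that word covers here. The ring in which the bonds change holds six atoms, and the drawn step shows them: `C/[CH:1]=[CH:2]/[CH:9]=[CH:3]/C.O=C[CH:6]=[CH2:5]>>C[C@H:1]1[CH:2]=[CH:9][C@@H:3](C)[C@H:6](C=O)[CH2:5]1`. C1, C2, C9 and C3 belong to the chain with two double bonds, C5 and C6 to its partner. The step drawn here, read from left to right, is a Diels-Alder reaction. Two bonds form, C1-C5 and C3-C6. C1-C2 and C9-C3 drop to single bonds, C5-C6 drops to a single bond, and C2-C9 rises to a double bond. The computed transition state is exo, with the aldehyde's carbonyl group s-cis to the C5-C6 double bond.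

How high does this saddle point stand above the two separated molecules? How far does that height move with the kind of energy, and how far with the level of theory?

What follows is electronic energy at M06-2X/def2-TZVP on geometries from B3LYP-D3(BJ)/def2-SVP in the gas phase, with each barrier counted from the separated molecules, wherever nothing else is named. On this footing the step has a barrier of 16.5 kcal/mol above the separated molecules, in electronic energy at M06-2X/def2-TZVP//B3LYP-D3(BJ)/def2-SVP in the gas phase.

Zero-point energy is the vibrational energy that a molecule keeps even in its lowest quantum state. With this term the step has a barrier of 18.6 kcal/mol above the separated molecules, in electronic energy with zero-point energy at M06-2X/def2-TZVP//B3LYP-D3(BJ)/def2-SVP in the gas phase. For enthalpy the step has a barrier of 17.7 kcal/mol above the separated molecules, in enthalpy at M06-2X/def2-TZVP//B3LYP-D3(BJ)/def2-SVP in the gas phase. In free energy the step shows a barrier of 31.2 kcal/mol above the separated molecules, in free energy (harmonic, 1 atm) at M06-2X/def2-TZVP//B3LYP-D3(BJ)/def2-SVP in the gas phase. Treating the low modes after Grimme gives a barrier of 31.5 kcal/mol above the separated molecules, in free energy (low modes after Grimme, 1 atm) at M06-2X/def2-TZVP//B3LYP-D3(BJ)/def2-SVP in the gas phase. The other standard state comes next, and for the harmonic treatment it gives a barrier of 29.3 kcal/mol above the separated molecules, in free energy (harmonic, 1 M) at M06-2X/def2-TZVP//B3LYP-D3(BJ)/def2-SVP in the gas phase. With the low modes after Grimme, that same standard state gives a barrier of 29.6 kcal/mol above the separated molecules, in free energy (low modes after Grimme, 1 M) at M06-2X/def2-TZVP//B3LYP-D3(BJ)/def2-SVP in the gas phase.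

At the level of the geometries the same ladder comes as shifts. For the first rung, at B3LYP-D3(BJ)/def2-SVP in the gas phase, electronic energy with zero-point energy in place of electronic energy raises the barrier, counted from the separated molecules, by 2.1 kcal/mol. For enthalpy, at B3LYP-D3(BJ)/def2-SVP in the gas phase, enthalpy in place of electronic energy raises the barrier, counted from the separated molecules, by 1.2 kcal/mol. For free energy, at B3LYP-D3(BJ)/def2-SVP in the gas phase, free energy (harmonic, 1 atm) in place of electronic energy raises the barrier, counted from the separated molecules, by 14.7 kcal/mol.

Now the kind of energy stays electronic and the level of theory changes, on the same geometries. Keeping the structures of the saddle point and of the minima on both sides as B3LYP-D3(BJ)/def2-SVP gave them, the barrier in electronic energy above the separated molecules in the gas phase is 10.5 kcal/mol at B3LYP-D3(BJ)/def2-SVP, 14.4 kcal/mol at B3LYP-D3(BJ)/def2-TZVP, 14.2 kcal/mol at ωB97X-D/def2-SVP and 16.5 kcal/mol at M06-2X/def2-TZVP. One comparison keeps the functional and changes the basis set: with B3LYP-D3(BJ)/def2-SVP as the reference, B3LYP-D3(BJ)/def2-TZVP//B3LYP-D3(BJ)/def2-SVP gives a barrier, counted from the separated molecules, that is 3.9 kcal/mol higher, in electronic energy in the gas phase. Another keeps the basis set and changes the functional: with B3LYP-D3(BJ)/def2-SVP as the reference, ωB97X-D/def2-SVP//B3LYP-D3(BJ)/def2-SVP gives a barrier, counted from the separated molecules, that is 3.7 kcal/mol higher, in electronic energy in the gas phase.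

Where does the step lead? The path shows a reaction energy that comes to -38.4 kcal/mol between the minima at the two ends of the path, in electronic energy at B3LYP-D3(BJ)/def2-SVP in the gas phase. The path also has a reaction energy that comes to -40.6 kcal/mol between the minima at the two ends of the path, in electronic energy at M06-2X/def2-TZVP//B3LYP-D3(BJ)/def2-SVP in the gas phase.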